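The bonds to make and break can be read from the labels of `[CH3:9][OH:1].COC[C:7](c1cccc(Cl)c1)=[O:3]>>[CH2:9]=[O:1].COC[C@H:7](c1cccc(Cl)c1)[OH:3]`: H9-C7 and H1-O3 form, H9-C9 and O1-H1 break. The step drawn here, read from left to right, is an uncatalysed transfer of two hydrogens from an alcohol to a carbonyl group.

The alcohol is methanol, `[CH3:9][OH:1]`. Its carbon, C9, carries three hydrogens: H9 is the one that leaves, and the other two stay in place and bear no label. Its oxygen, O1, is bonded to C9 and to H1. The other partner is the ketone `COC[C:7](c1cccc(Cl)c1)=[O:3]`. Its carbonyl carbon, C7, is double-bonded to O3 and has two carbon neighbours. One is a methylene carbon that carries a methoxy group; the other belongs to a benzene ring with a chlorine at the meta position. In this molecule C7 and O3 bear no hydrogen.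

In the same step H9 passes from C9 to C7, and H1 passes from O1 to O3. C9-O1 rises to a double bond, and C7-O3 drops to a single bond. The methoxy group, the methylene carbon, the ring and the chlorine carry no labels, and none of their bonds is on the list of changes.

What comes out is formaldehyde, `[CH2:9]=[O:1]`, with its two remaining hydrogens on C9, and the alcohol `COC[C@@H:7]([OH:3])c1cccc(Cl)c1`. In that alcohol C7 bears four different groups and is drawn with one configuration, and O3 now carries the former H1.

Gas phase, electronic energies, barriers from the separated molecules; the geometries come from B3LYP-D3(BJ)/def2-SVP. This step's barrier is 26.3 kcal/mol at B3LYP/def2-SVP and 22.1 kcal/mol at B3LYP-D3(BJ)/def2-SVP: it moves by -4.2 kcal/mol. The class's own record, 38 steps computed alike: a median move of -4.9 kcal/mol, eight of ten from -7.0 kcal/mol to -4.0 kcal/mol: this step lies inside that span. What to allow for on a next step of this class computed alike: 2.1 kcal/mol around the barrier at B3LYP/def2-SVP with the class's median added, as in eight of ten or more of these steps. Held against this step: the sum, 21.4 kcal/mol, lies 0.7 kcal/mol from the barrier at B3LYP-D3(BJ)/def2-SVP, 22.1 kcal/mol: inside the allowance. On the same geometries the more reliable ωB97M-V/def2-TZVP gives this step a barrier of 30.8 kcal/mol.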